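`CC[C:3](C)=[N+:5]=[N-:9].C[C:6]#[CH:1]>>CC[C@@:3]1(C)[N:5]=[N:9][CH:1]=[C:6]1C`

`CC[C:3](C)=[N+:5]=[N-:9].c1csc([C:6]#[CH:1])c1>>CC[C@@:3]1(C)[N:5]=[N:9][CH:1]=[C:6]1c1cccs1`

As drawn, from left to right, either reaction is a 1,3-dipolar cycloaddition of a diazo compound to an alkyne.

Both reactions start from one and the same diazo compound: in the methyl member and in the 2-thienyl member alike, the diazo unit is a chain of C3, N5 and N9, with C3 carrying a methyl and an ethyl group, N5 the central nitrogen and N9 the terminal one. The partner in each is a terminal alkyne, whose triple bond joins C1, which carries a hydrogen, to C6. Two new bonds form, the same in both members: C3-C6 closes between the diazo carbon and the inner alkyne carbon, and N9-C1 closes between the terminal nitrogen and the terminal alkyne carbon. No bond is drawn as breaking. C3-N5 drops to a single bond, and the triple bond C6-C1 becomes a double bond. The one group that is changed stands on C6: a methyl group in the methyl member, and in the 2-thienyl member a 2-thienyl group, joined through the ring carbon next to sulfur. C6 is itself a reacting atom, one that gains a bond. Each product is a five-membered ring of C3, N5, N9, C1 and C6, with a double bond between the two nitrogens and with the methyl and ethyl groups on C3.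

Which barrier is the lower is said only for gaps over 1.0 kcal/mol; both levels are asked on one set of geometries, optimised at B3LYP-D3(BJ)/def2-SVP; for either member a barrier is the height above the separated molecules; the numbers compared are electronic energies in the gas phase. At B3LYP-D3(BJ)/def2-SVP one finds a barrier of 12.0 kcal/mol for the methyl member and of 7.1 kcal/mol for the 2-thienyl member; the 2-thienyl member's is the lower by 4.9 kcal/mol. At ωB97M-V/def2-TZVP, the methyl member has a barrier of 15.0 kcal/mol and the 2-thienyl member one of 10.7 kcal/mol: the two lie 4.3 kcal/mol apart, and the 2-thienyl member has the lower barrier. The barriers move by +3.0 kcal/mol for the methyl member and by +3.6 kcal/mol for the 2-thienyl member between B3LYP-D3(BJ)/def2-SVP and ωB97M-V/def2-TZVP; the gap, the 2-thienyl member's barrier less the methyl member's, goes from -4.9 kcal/mol to -4.3 kcal/mol: a move of 0.6 kcal/mol. Among 327 counted pairs that 313 reactions of the class form, a single barrier moves by a median of 3.5 kcal/mol, the gap of a pair by a median of 0.4 kcal/mol, signs left aside; eight of ten gaps keep within 1.1 kcal/mol; of the 226 pairs whose gap is called at B3LYP-D3(BJ)/def2-SVP, the order is kept at ωB97M-V/def2-TZVP by 209, turned round by 4 and too close to call for 13; this pair is one of those counted. Turning to a further pair of the class, carry the gap over from B3LYP-D3(BJ)/def2-SVP to ωB97M-V/def2-TZVP unchanged and allow 1.1 kcal/mol, which covers eight cases of ten; a single barrier is another matter: its median move, 3.5 kcal/mol, is at least twice the gap's, 0.4 kcal/mol; these numbers are on the change of level alone, not on how true either level is. Here the gap moves by 0.6 kcal/mol and so lies within the 1.1 kcal/mol that eight of ten keep; the order of the two holds, with the 2-thienyl member the lower at B3LYP-D3(BJ)/def2-SVP as at ωB97M-V/def2-TZVP.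

How often such an estimate holds was counted on some computed cases of the class; for further cases it may hold less often.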